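`COc1cccc([C:2]#[N+:1][N-:9][C:8](OC)=[O:4])c1`

The reacting atoms lie along a short open chain. C2 bears a benzene ring with a methoxy group on it and is triply bonded to N1, which has a formal positive charge. The neighbouring N9 has a formal negative charge and is bonded to C8, and C8 carries both a methoxy group and the carbonyl oxygen O4. The reaction as drawn is `COc1cccc([C:2]#[N+:1][N-:9][C:8](OC)=[O:4])c1>>COc1cccc(-[c:2]2[o:4][c:8](OC)[n:9][n:1]2)c1`.

C2 and O4 stand at the two ends of this chain, so a bond between them closes a ring, and C2-O4 is the new bond. The product holds a five-membered ring of one oxygen, two nitrogen and two carbon atoms.

As drawn, from left to right, this step is a ring closure of an N-acyl nitrile imine to a 1,3,4-oxadiazole.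

The ring closes through the carbonyl oxygen of the alkoxycarbonyl group on nitrogen, not through that group's alkoxy oxygen.

Several questions stand open. How high is the barrier to this closure? What becomes of that number as one kind of energy gives way to another? From which structure is it counted?

Throughout, barriers are counted from the reactant at its lowest located minimum; unless something else is named they are given in electronic energy, in the gas phase, at ωB97M-V/def2-TZVP//B3LYP-D3(BJ)/def2-SVP. For this saddle point the calculation gives a barrier in electronic energy above the reactant at its lowest located minimum at ωB97M-V/def2-TZVP//B3LYP-D3(BJ)/def2-SVP in the gas phase that comes to 9.4 kcal/mol.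

That figure is the bare electronic one, and the other kinds of energy can now be taken in turn. Zero-point energy is the first term to enter, and with it the saddle point stands at a barrier in electronic energy with zero-point energy above the reactant at its lowest located minimum at ωB97M-V/def2-TZVP//B3LYP-D3(BJ)/def2-SVP in the gas phase that comes to 9.0 kcal/mol. The thermal terms come next, giving a barrier in enthalpy above the reactant at its lowest located minimum at ωB97M-V/def2-TZVP//B3LYP-D3(BJ)/def2-SVP in the gas phase that comes to 8.3 kcal/mol. The following stage of the ladder brings a barrier in free energy (harmonic, 1 atm) above the reactant at its lowest located minimum at ωB97M-V/def2-TZVP//B3LYP-D3(BJ)/def2-SVP in the gas phase that comes to 10.4 kcal/mol. Seen as a shift, going from electronic energy to free energy (harmonic, 1 atm) at B3LYP-D3(BJ)/def2-SVP in the gas phase moves the barrier, counted from the reactant at its lowest located minimum, by 1.0 kcal/mol, which counts as about the same.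

The low modes can be handled differently. The treatment after Grimme places the entropy of each vibration between that of a harmonic oscillator and that of a free rotor, the softer the vibration, the closer to the rotor, while zero-point energy and enthalpy stay harmonic. With this treatment the calculation arrives at a barrier in free energy (low modes after Grimme, 1 atm) above the reactant at its lowest located minimum at ωB97M-V/def2-TZVP//B3LYP-D3(BJ)/def2-SVP in the gas phase that comes to 10.0 kcal/mol.

The standard state remains to be varied. Changing it gives a barrier in free energy (harmonic, 1 M) above the reactant at its lowest located minimum at ωB97M-V/def2-TZVP//B3LYP-D3(BJ)/def2-SVP in the gas phase that comes to 10.4 kcal/mol, and for the Grimme treatment a barrier in free energy (low modes after Grimme, 1 M) above the reactant at its lowest located minimum at ωB97M-V/def2-TZVP//B3LYP-D3(BJ)/def2-SVP in the gas phase that comes to 10.0 kcal/mol.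

There remains the question of the zero. The path itself begins at a minimum, and that minimum is a starting point of its own. Measured from there, the same saddle point has a barrier in electronic energy above the minimum at the reactant end of the path at ωB97M-V/def2-TZVP//B3LYP-D3(BJ)/def2-SVP in the gas phase that comes to 7.1 kcal/mol.

Where does the step lead?

The step shows a -32.3 kcal/mol reaction energy in electronic energy between the minima at the two ends of the path at ωB97M-V/def2-TZVP//B3LYP-D3(BJ)/def2-SVP in the gas phase.

The same step shows a -23.5 kcal/mol reaction energy in electronic energy between the minima at the two ends of the path at B3LYP-D3(BJ)/def2-SVP in the gas phase.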